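I start with what is drawn. The reactant is `N#C[CH2:5]/[CH:7]=[CH:8]\[CH:1]=[CH2:2]`. C5 carries the cyano group and H5. C5 is joined to C7. C7 and C8 share a double bond with the cis arrangement. C8 is joined to C1, and C1 is doubly bonded to the methylene end C2. That is a chain of five carbons, C5, C7, C8, C1, C2, with a movable hydrogen at one end and an open terminus at the other.

What has to happen? H5-C5 breaks. H5-C2 forms. C5-C7 rises to a double bond. C7-C8 drops to a single bond. C8-C1 rises to a double bond. C1-C2 drops to a single bond. C2 ends as a methyl group. I commit to that: a hydrogen moves from one end of the chain to the other, and the double bonds shift by one position.

Now the fork. The bonds are the same in both paths. The products differ only in the geometry at the new C5-C7 double bond. The EZ-alkenes path gives `[CH3:2]/[CH:1]=[CH:8]\[CH:7]=[CH:5]\C#N`. The ZZ-alkenes path gives `[CH3:2]/[CH:1]=[CH:8]\[CH:7]=[CH:5]/C#N`. Both keep a cis arrangement at C8-C1. The cyano group ends trans to C8 in one product and cis to C8 in the other.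

What would one say from the structures alone? The forecaster pictured H5 crossing within a cyclic array of the reacting atoms. The forecaster reasoned that the cyano group could either turn outward from that array or tuck inside it. Outward should lead to the EZ-alkenes product, and inward should lead to the ZZ-alkenes product. The forecaster thought that the inward cyano group would come close to the hydrogen on C1 (mistakenly, as that hydrogen points away and the nearby one is on C2) and to the electrons of C8-C1. The outward group was expected to conjugate best with the forming alkene. The forecaster argued that a slender, linear cyano group should suffer only a small penalty inside, so the two transition states should lie close. The forecaster expected that the EZ-alkenes path would have the lower barrier, and it thought that a more stable trans product would help.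

I need a convention before any energy: energies are given in electronic energy at ωB97M-V/def2-TZVP//B3LYP-D3(BJ)/def2-SVP in the gas phase, unless something else is named, and a barrier is counted from the reactant at its lowest located minimum. On the ordering, the blind forecast that the EZ-alkenes path would have the lower barrier holds: the barrier in electronic energy above the reactant at its lowest located minimum at ωB97M-V/def2-TZVP//B3LYP-D3(BJ)/def2-SVP in the gas phase on the ZZ-alkenes path, 37.1 kcal/mol, is higher than that on the EZ-alkenes path, 35.7 kcal/mol. The blind forecast of 1.5 kcal/mol for the gap by which the EZ-alkenes path would lie below the other, both barriers taken in electronic energy above the reactant at its lowest located minimum at ωB97M-V/def2-TZVP//B3LYP-D3(BJ)/def2-SVP in the gas phase, came out 0.1 kcal/mol too large, which counts as a hit.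

Now I follow each path to its saddle point. A word on terms: by bond order is meant the Wiberg bond order in the IAO basis, at B3LYP-D3(BJ)/def2-SVP. The optimised structure on the one path has lengths of 1.44 Å for H5-C2 and 1.43 Å for H5-C5 at the EZ-alkenes transition state. As for progress, at the EZ-alkenes transition state, H5-C5 and H5-C2 are about equally far along. I turn to the ZZ-alkenes path. Its saddle point shows lengths of 1.43 Å for H5-C2 and 1.46 Å for H5-C5 at the ZZ-alkenes transition state. There too, H5-C5 and H5-C2 are about equally far along at the ZZ-alkenes transition state. On the position along the path, the transition state is central in both paths. Side by side, the two paths are about the same in the H5-C2 distance, the mean share of their change in bond order that the two forming and breaking bonds have made and the synchronicity, all at the transition state.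

What about the products' energies? In the calculation, the reaction energy in electronic energy between the separate, relaxed molecules of the two sides at ωB97M-V/def2-TZVP//B3LYP-D3(BJ)/def2-SVP in the gas phase on the EZ-alkenes path, -4.7 kcal/mol, and that on the ZZ-alkenes path, -4.9 kcal/mol, are about the same.

How do the barriers look at the level of the geometry itself? There, the barrier in electronic energy above the reactant at its lowest located minimum at B3LYP-D3(BJ)/def2-SVP in the gas phase on the ZZ-alkenes path, 32.7 kcal/mol, is higher than that on the EZ-alkenes path, 31.2 kcal/mol.

Now the verdict. Computed from the common zero, the barrier in electronic energy above the reactant at its lowest located minimum at ωB97M-V/def2-TZVP//B3LYP-D3(BJ)/def2-SVP in the gas phase of the ZZ-alkenes path lies 1.4 kcal/mol above that of the EZ-alkenes path. I close on this: the EZ-alkenes path is favoured over the ZZ-alkenes path, of the paths computed.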